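Let us start with what the drawing gives us, taking the 3-furyl member as our model: `CC(=O)/[CH:7]=[CH:8]/[CH:2]=[CH2:1].C/[N:3]=[CH:6]/c1ccoc1>>CC(=O)[C@H:7]1[CH:8]=[CH:2][CH2:1][C@H:6](c2ccoc2)[N:3]1C`. The diene `[CH2:1]=[CH:2]/[CH:8]=[CH:7]/C(C)=O` carries an acetyl group on C7 at one end and a bare methylene end at C1. The imine `C/[N:3]=[CH:6]/c1ccoc1` has a methyl group on N3 and the 3-furyl ring on C6. In the other member the imine is `C/[N:3]=[CH:6]/C1CC1`, with a cyclopropyl ring on C6 and everything else unchanged. Two bonds form, C1-C6 and C7-N3, closing a six-membered ring. C2-C8 rises to a double bond. C1-C2 drops to a single bond, C8-C7 drops to a single bond, and C6-N3 drops to a single bond. So the group we change sits directly on C6, an atom that gains a bond.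

Someone reasoning from the structures alone would weigh these two groups against each other. The forecaster reasoned that conjugation with the 3-furyl ring would lower the separated imine more than the transition state. It reasoned that much of this overlap would be lost as C6 pyramidalised. The forecaster thought the 3-furyl ring would give C6 only modest help. It expected the bent ring bonds of the cyclopropyl group to support an electron-poor C6 at the transition state. The forecaster concluded that the cyclopropyl member would have the lower barrier, and it guessed a figure for the gap.

What follows is electronic energy at ωB97M-V/def2-TZVP on geometries from B3LYP-D3(BJ)/def2-SVP in the gas phase, with each barrier counted from the separated molecules, wherever nothing else is named. The blind forecast that the cyclopropyl member would have the lower barrier does not hold: the barrier in electronic energy above the separated molecules at ωB97M-V/def2-TZVP//B3LYP-D3(BJ)/def2-SVP in the gas phase for the 3-furyl member, 22.9 kcal/mol, is lower than that for the cyclopropyl member, 24.2 kcal/mol. Concerning the margin, the blind forecast of 1.5 kcal/mol for the gap by which the cyclopropyl member would lie below the other, both barriers taken in electronic energy above the separated molecules at ωB97M-V/def2-TZVP//B3LYP-D3(BJ)/def2-SVP in the gas phase, came out 2.8 kcal/mol too large. Going from one member to the other at C6, the barrier in electronic energy above the separated molecules at ωB97M-V/def2-TZVP//B3LYP-D3(BJ)/def2-SVP in the gas phase of the 3-furyl member lies 1.3 kcal/mol below that of the cyclopropyl member.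

Now we look at the two transition states, bond by bond. The charges are IAO charges and the bond orders are of Wiberg's kind, in the IAO basis, at B3LYP-D3(BJ)/def2-SVP. The new bond at C6 is C1-C6, and its partner is C7-N3. At the transition state of the 3-furyl member, C7-N3 is further along than C1-C6. In the other member, C7-N3 and C1-C6 are about equally far along at the transition state of the cyclopropyl member. How evenly do the two bonds change across the pair? The synchronicity at the transition state of the cyclopropyl member, 0.97, is larger than that at the transition state of the 3-furyl member, 0.67. Beyond that, the two members are about the same in the mean share of their change in bond order that the two forming bonds have made and the charge on C7, all at the transition state. Along the path, the transition state is central in both members.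

Where does each path end? The calculation finds a reaction energy for the 3-furyl member of -29.7 kcal/mol in electronic energy between the separate, relaxed molecules of the two sides at ωB97M-V/def2-TZVP//B3LYP-D3(BJ)/def2-SVP in the gas phase. Beside it stands a reaction energy for the cyclopropyl member of -28.7 kcal/mol in electronic energy between the separate, relaxed molecules of the two sides at ωB97M-V/def2-TZVP//B3LYP-D3(BJ)/def2-SVP in the gas phase.

Now we turn to the two atoms of the imine bond. At the carbon end, the charge on C6 at the transition state of the 3-furyl member, -0.02 e, is more negative than that at the transition state of the cyclopropyl member, 0.01 e. At the nitrogen end, the charge on N3 at the transition state of the cyclopropyl member, -0.24 e, is more negative than that at the transition state of the 3-furyl member, -0.20 e. Does the charge on N3 at the transition state go along with the barrier in this pair?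

In this pair the lower barrier in electronic energy above the separated molecules at ωB97M-V/def2-TZVP//B3LYP-D3(BJ)/def2-SVP in the gas phase goes with the less negative charge on N3 at the transition state.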